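Student: I have one saddle point for this step. What barrier does each level of theory give for it?

Tutor: Start with the groups around the reacting atoms, as drawn: `COC(=O)[CH:4]=[N+:1]=[N-:2].C[C:5](C)=[N:8]CC#N>>COC(=O)[C@H:4]1[N:1]=[N:2][N:8](CC#N)[C:5]1(C)C`. In the first molecule, C4 carries the ester group and one hydrogen, and it is bonded to N1, which leads on to N2 at the end of the chain. N1 bears the positive formal charge and N2 the negative one. In the second molecule, C5 carries two methyl groups and is joined by a double bond to N8, and N8 bears a methylene group that leads to the cyano group.

Two bonds form, C4-C5 and N2-N8. C4-N1 drops to a single bond, and so does C5-N8. The product's ring holds five atoms: C4, N1, N2, N8 and C5. As drawn, from left to right, this step is a 1,3-dipolar cycloaddition of a diazo compound to an imine.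

Now to your question. The saddle point and the minima on both sides were optimised at B3LYP-D3(BJ)/def2-SVP, and every other level here is a single point on those geometries. At the saddle point the reacting atoms form a ring of five atoms. The arrangement there is s-trans: the oxygen of the carbonyl group on C4 lies on the side of its bond to C4 away from the double bond C4-N1.

That leaves three questions. How high is the barrier where the geometry was found? What does the step release or cost overall? And what does each other level give for those two quantities?

Energies are given in electronic energy at B3LYP-D3(BJ)/def2-SVP in the gas phase, unless something else is named, and a barrier is counted from the separated molecules. For the climb to the saddle point, the calculation gives a 17.8 kcal/mol barrier in electronic energy above the separated molecules at B3LYP-D3(BJ)/def2-SVP in the gas phase. For the whole step, from one side of the drawing to the other, we have a reaction energy of -17.1 kcal/mol in electronic energy between the separate, relaxed molecules of the two sides at B3LYP-D3(BJ)/def2-SVP in the gas phase.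

Let us swap the basis set alone. This single point yields a 16.8 kcal/mol barrier in electronic energy above the separated molecules at B3LYP-D3(BJ)/6-31G(d)//B3LYP-D3(BJ)/def2-SVP in the gas phase. Across the whole step it comes with a reaction energy of -17.2 kcal/mol in electronic energy between the separate, relaxed molecules of the two sides at B3LYP-D3(BJ)/6-31G(d)//B3LYP-D3(BJ)/def2-SVP in the gas phase. Set against B3LYP-D3(BJ)/def2-SVP, B3LYP-D3(BJ)/6-31G(d)//B3LYP-D3(BJ)/def2-SVP moves the barrier, counted from the separated molecules, by 1.0 kcal/mol, which counts as about the same, both in electronic energy in the gas phase.

Now take another functional, with another basis set as well. Here the saddle point stands at a 25.8 kcal/mol barrier in electronic energy above the separated molecules at M06-2X/def2-TZVP//B3LYP-D3(BJ)/def2-SVP in the gas phase. The two sides of the step are separated by a reaction energy of -14.6 kcal/mol in electronic energy between the separate, relaxed molecules of the two sides at M06-2X/def2-TZVP//B3LYP-D3(BJ)/def2-SVP in the gas phase. Set against B3LYP-D3(BJ)/def2-SVP, M06-2X/def2-TZVP//B3LYP-D3(BJ)/def2-SVP raises the barrier, counted from the separated molecules, by 8.0 kcal/mol, both in electronic energy in the gas phase.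

One level remains. Its single point on the saddle point brings a 23.4 kcal/mol barrier in electronic energy above the separated molecules at ωB97M-V/def2-TZVP//B3LYP-D3(BJ)/def2-SVP in the gas phase. For the product side, we read a reaction energy of -18.9 kcal/mol in electronic energy between the separate, relaxed molecules of the two sides at ωB97M-V/def2-TZVP//B3LYP-D3(BJ)/def2-SVP in the gas phase. Set against B3LYP-D3(BJ)/def2-SVP, ωB97M-V/def2-TZVP//B3LYP-D3(BJ)/def2-SVP raises the barrier, counted from the separated molecules, by 5.6 kcal/mol, both in electronic energy in the gas phase.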